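I look at the drawn structures. The hydrogen member is `[n:2]1[n:8][n:4]([CH3:6])[cH:5][cH:9]1>>[N:2]1=[CH:9][C@H:5]([CH3:6])[N:4]=[N:8]1`. The methyl member is `C[c:9]1[n:2][n:8][n:4]([CH3:6])[cH:5]1>>C[C:9]1=[N:2][N:8]=[N:4][C@H:5]1[CH3:6]`. In both reactants the methyl carbon C6 sits on the ring nitrogen N4. In both products C6 sits on the ring carbon C5, which keeps its hydrogen. I commit to the bookkeeping: C6-N4 breaks and C6-C5 forms. The three atoms C6, N4 and C5 make a three-membered ring at the saddle point.

What is changed between the two? Only the group on C9. In `[CH3:6][n:4]1[cH:5][cH:9][n:2][n:8]1` it is a hydrogen. In `C[c:9]1[cH:5][n:4]([CH3:6])[n:8][n:2]1` it is a methyl group. C9 is bonded to C5, so the varied group sits next to an atom that gains a bond. It is on neither C6 nor N4.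

What would a reader of the structures alone say? The forecaster reasoned that the ring at the saddle point has given up much of its cyclic stabilisation. It reasoned that C9 is becoming one carbon of a localised double bond to nitrogen. An alkyl group on such a carbon was expected to stabilise the saddle point and the product beyond what it does for the reactant. The methyl member should therefore show the lower barrier, and the forecaster thought that the effect would be real though weakened by distance.

Now I need energies, and a convention for them: what follows is electronic energy at ωB97X-D3/def2-TZVP in the gas phase wherever nothing else is named, with each barrier counted from the reactant as the data set optimised it. The energies at ωB97X-D3/def2-TZVP are those of the data set of Grambow, Pattanaik and Green; the set checked for each saddle point that the motion of the imaginary mode fits the bonds that change and reports no path followed down from any of them; bond orders, charges and any energy named at B3LYP-D3(BJ)/def2-SVP are ours, on the data set's geometries.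

On the two barriers, the calculation gives this much: the barrier in electronic energy at ωB97X-D3/def2-TZVP in the gas phase (above the reactant as the data set optimised it) of the methyl member and that of the hydrogen member lie 0.2 kcal/mol apart, which counts as about the same. On the two barriers side by side: the blind forecast that the methyl member would have the lower barrier does not hold: the barrier in electronic energy at ωB97X-D3/def2-TZVP in the gas phase (above the reactant as the data set optimised it) for the hydrogen member, 71.2 kcal/mol, and that for the methyl member, 71.0 kcal/mol, are about the same.

I turn to the saddle points themselves. A word on definitions: bond orders are Wiberg bond orders in the IAO basis and charges are IAO charges, at B3LYP-D3(BJ)/def2-SVP on the data set's geometries. The bonds to ask about are C6-C5, next to the varied group, and then C6-N4. For these and for the reacting atoms the calculation finds that the two members are about the same in the share of its change in bond order that C6-C5 has made, the share of its change in bond order that C6-N4 has made, the charge on C6, the charge on N4 and the charge on C5, all at the transition state. On the position between the two sides, the transition state is central in both members.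

That leaves the product side, where C9 carries the drawn double bond to N2. I take one at a time. The calculation gives a reaction energy of 22.7 kcal/mol in electronic energy at ωB97X-D3/def2-TZVP in the gas phase (between the two sides as the data set optimised them) for the hydrogen member. It gives a reaction energy of 19.7 kcal/mol in electronic energy at ωB97X-D3/def2-TZVP in the gas phase (between the two sides as the data set optimised them) for the methyl member. Set side by side, the calculation finds that the reaction energy in electronic energy at ωB97X-D3/def2-TZVP in the gas phase (between the two sides as the data set optimised them) for the hydrogen member, 22.7 kcal/mol, is higher than that for the methyl member, 19.7 kcal/mol.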